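Let us put the reactant on the board, `[H]/N=[C:2](/[NH2:9])[CH2:6]C[C:1](C)=[O:8]`, and read off what sits where. C2 is the amidine carbon: it bears an imine nitrogen, the amino nitrogen N9 with its hydrogen H9, and the methylene C6. One further methylene separates C6 from C1, the ketone carbon, which carries a methyl group and the oxygen O8. On the product side we have `C[C:1]1([OH:8])C[CH2:6]1`, a three-membered carbon ring with a hydroxyl group and a methyl group on C1, and the fragment `N=[C:2]=[NH:9]`.

Now the bookkeeping. C6-C1 forms and closes the small ring. O8-H9 forms as a new bond to oxygen. C6-C2 breaks, which sets the fragment with the two nitrogens free. N9-H9 breaks. The atoms H9, O8, C1, C6, C2 and N9 make up a ring of six at the transition state.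

What would one expect from the drawing alone? The forecaster reasoned that cutting an ordinary carbon-carbon single bond should be costly, and that C6 would carry carbanion-like character with only limited help from the developing bond to C1. It reasoned that the new bond would have to be made at an awkward angle in a three-membered ring, and that the ketone carbon would have no extra activation. The forecaster judged that the departing fragment would be a reasonable leaving group, but it thought that this would not make up for the cost. From this it expected a high barrier and a late transition state. On the hydrogen, the forecaster argued that O8 would turn basic only once C6 bonds to C1, so it expected H9 to leave N9 and reach O8 in the same narrow region of the path. The forecaster also pictured the carbon skeleton rearranging first with the hydrogen transfer finishing afterwards, so it expected two recognisable stages.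

Let us walk the path. Two conventions before we start: what follows is electronic energy at B3LYP-D3(BJ)/def2-SVP in the gas phase wherever nothing else is named, with each barrier counted from the minimum at the reactant end of the path. And by bond order is meant the Wiberg bond order in the IAO basis, by charge the IAO charge.

We begin near the reactant end and ask where H9 stands between its two partners and how the two bonds at C6 look. In the calculation, at 24% of the stretch of the path in which the bonds change the electronic energy at B3LYP-D3(BJ)/def2-SVP in the gas phase is 37.1 kcal/mol above the minimum at the reactant end of the path, with C6-C1 at 2.26 Å (bond order 0.05), O8-H9 at 1.64 Å (0.12), C6-C2 at 1.88 Å (0.82), N9-H9 at 1.03 Å (0.79).

From here we keep our eyes on H9 and on C6, and we go to the product end of the stretch, where we look at the small ring and at the distance to the departing fragment. There, at 98% of that stretch the energy is 64.4 kcal/mol, with C6-C1 at 1.71 Å (bond order 0.84), O8-H9 at 0.98 Å (0.77), C6-C2 at 2.71 Å (0.02), N9-H9 at 1.81 Å (0.10).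

How do the bonds take their turns between these two places? On the hydrogen and the ring closure, along the path C6-C1 lags behind O8-H9. So the forecast that the carbon skeleton would rearrange first does not hold for the ring closure. For the two bonds to H9, the blind forecast that the two bonds would change together along the path holds: along the path N9-H9 and O8-H9 change together. As to the number of phases, the forecast that the path would run in two stages does not hold: along the path the bonds change in one stage.

Where does the top of the path lie? The transition state comes at 63% of the stretch of the path in which the bonds change. The blind forecast that the transition state would be late holds: judged by how far the bond changes have come, the transition state is late.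

That leaves the height. The path's own level yields an 86.1 kcal/mol barrier in electronic energy above the minimum at the reactant end of the path at B3LYP-D3(BJ)/def2-SVP in the gas phase. Single points on the same geometries give a 92.1 kcal/mol barrier in electronic energy above the minimum at the reactant end of the path at ωB97M-V/def2-TZVP//B3LYP-D3(BJ)/def2-SVP in the gas phase. On that height, the blind forecast of 49.0 kcal/mol for the barrier in electronic energy above the minimum at the reactant end of the path at B3LYP-D3(BJ)/def2-SVP in the gas phase lies 37.1 kcal/mol under the calculated value.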